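How high is the barrier of this step, and what does its transition state look like?

Let us begin with what the forecaster could see, and what not. It had the structures in front of it, the bonds that change, the level and the medium; it had no energy, no length and no bond order from the calculation. Let us stand where it stood and look at the drawing. The step as drawn is `C[N:1]1[C:10](=[O:8])[C:5](=[O:4])[CH:7]=[C:9]1c1cccc(C(F)(F)F)c1>>C/[N:1]=[C:9](\c1cccc(C(F)(F)F)c1)[CH:7]=[C:5]=[O:4].[C-:10]#[O+:8]`. The step drawn here, read from left to right, is a loss of carbon monoxide from a pyrrole-2,3-dione to an imidoylketene.

Read the reactant slowly. It holds a five-membered ring. Going round it, we meet N1, C10, C5, C7 and C9. N1 carries a methyl group, C10 and C5 are carbonyl carbons with O8 and O4 on them, C7 bears a hydrogen, and C9 carries the phenyl ring with its trifluoromethyl group. C10 sits between N1 and C5. Two bonds break, N1-C10 and C10-C5, so C10 leaves with O8. In the open chain that remains, N1-C9 rises to a double bond, C5-C7 rises to a double bond, and C7-C9 drops to a single bond; in the carbon monoxide that leaves, C10-O8 rises to a triple bond.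

Now follow the forecaster. The forecaster reasoned that C10-C5 would be the weaker of the two breaking bonds. The forecaster argued that a bond between two carbonyl carbons should be long from the outset. N1-C10 should hold on longer, because an amide bond should be reinforced by the nitrogen lone pair. The forecaster pictured a saddle point with C10-C5 stretched a good deal and N1-C10 stretched less. The forecaster judged the step to be uphill and to cost that reinforced bond. It concluded that the transition state should lie on the late side of the path. From the same two points it guessed a height for the barrier.

Now we can open the calculation, one question at a time. It finds a single imaginary frequency of 214i cm-1 at the saddle point. The path runs in one stage.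

Take N1-C10 to begin with. The optimised structures have N1-C10 measuring 1.40 Å at the reactant end of the path and N1-C10 measuring 2.09 Å at the transition state. The forecast of 1.80 Å for N1-C10 is 0.29 Å shorter than the calculated value.

Now turn to C10-C5. Here the optimised structures have C10-C5 measuring 1.57 Å at the reactant end of the path and C10-C5 measuring 2.28 Å at the transition state. For this bond, the forecast of 2.20 Å for C10-C5 is 0.08 Å shorter than the calculated value and counts as a hit.

Lengths are one view of the bonding, and there is a second one. Here by bond order is meant the Wiberg bond order in the IAO basis, by charge the IAO charge, at B3LYP-D3(BJ)/def2-SVP. The bond order of C10-C5 at the transition state, 0.24, is smaller than that of N1-C10, 0.32. Along the chain the saddle point has an N1-C9 bond order of 1.67 at the transition state, a C5-C7 bond order of 1.51 and a C7-C9 bond order of 1.15. The two carbon-oxygen bonds come with a C10-O8 bond order of 2.32 and a C5-O4 bond order of 2.00. Among the charges stand 0.38 e on C10 at the reactant end of the path and 0.17 e on C10 at the transition state. Beside them come 0.30 e on C5 at the reactant end of the path and 0.44 e on C5 at the transition state. The motion across the saddle point has its own measure: of the stretching of the two breaking bonds in the imaginary mode, C10-C5 makes up 62%.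

How far along the path does that place the structure? The two breaking bonds have made 73% of their change in bond order on average at the transition state. The blind forecast that the transition state would be late holds: the saddle point is late.

That leaves the energies, the other half of your question. Energies are given in electronic energy at ωB97M-V/def2-TZVP//B3LYP-D3(BJ)/def2-SVP in the gas phase, unless something else is named, and a barrier is counted from the minimum at the reactant end of the path. The step ends with a 28.4 kcal/mol reaction energy in electronic energy between the minima at the two ends of the path at ωB97M-V/def2-TZVP//B3LYP-D3(BJ)/def2-SVP in the gas phase. As a look at the surroundings, going from the gas phase to the SMD (solvation model based on density) continuum model of toluene at B3LYP-D3(BJ)/def2-SVP, in electronic energy, raises the barrier, counted from the minimum at the reactant end of the path, by 4.6 kcal/mol. In the same way, going from the gas phase to the SMD (solvation model based on density) continuum model of acetonitrile at B3LYP-D3(BJ)/def2-SVP, in electronic energy, raises the barrier, counted from the minimum at the reactant end of the path, by 7.0 kcal/mol. For the barrier itself, keeping the structures of the saddle point and of the minima on both sides as B3LYP-D3(BJ)/def2-SVP gave them, the barrier in electronic energy above the minimum at the reactant end of the path in the gas phase is 45.0 kcal/mol at B3LYP-D3(BJ)/def2-SVP, 42.8 kcal/mol at B3LYP-D3(BJ)/6-31G(d), 40.2 kcal/mol at B3LYP-D3(BJ)/def2-TZVP, 46.0 kcal/mol at ωB97X-D/def2-TZVP and 43.0 kcal/mol at ωB97M-V/def2-TZVP. The blind forecast of 35.0 kcal/mol for the barrier in electronic energy above the minimum at the reactant end of the path at ωB97M-V/def2-TZVP//B3LYP-D3(BJ)/def2-SVP in the gas phase lies 8.0 kcal/mol under the calculated value.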